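Start with what the drawing offers: `C[C:3](=[O:5])[C@@H:7](c1ccoc1)[SiH3:4]>>C/[C:3]([O:5][SiH3:4])=[CH:7]/c1ccoc1`. C3 is a ketone carbon. It carries a methyl group and is double-bonded to O5. Its neighbour C7 carries three things besides C3: one hydrogen, a furan ring attached through a ring carbon, and the silyl group, with Si4 bonded straight to C7. The silicon bears three hydrogens and nothing else. So the oxygen and the silicon stand on adjacent carbons, with C3 and C7 between them.

On the right-hand side Si4 stands on O5, and C7 has kept its hydrogen and its furan ring. Si4-O5 forms and Si4-C7 breaks. In the same step C7-C3 rises to a double bond and C3-O5 drops to a single bond. The methyl group on C3 and the furan ring on C7 take no part in the bond changes as drawn.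

The step drawn here, read from left to right, is a 1,3-shift of a silyl group from carbon to oxygen.

A chemist planning on this move wants two answers: how high the barrier stands, and where along the path the transition state lies. Both need numbers, and numbers need a convention. Here energies are given in electronic energy at B3LYP-D3(BJ)/def2-SVP in the gas phase, unless something else is named, and a barrier is counted from the minimum at the reactant end of the path. Likewise, bond orders are Wiberg bond orders in the IAO basis and charges are IAO charges. Along the path the bonds change in one stage.

Now follow Si4 along the path, watching the two atoms it is bonded to at either end, C7 and O5. In the calculation, at 51% of the stretch of the path in which the bonds change the electronic energy at B3LYP-D3(BJ)/def2-SVP in the gas phase is 31.3 kcal/mol above the minimum at the reactant end of the path, with Si4-O5 at 2.00 Å (bond order 0.35), Si4-C7 at 2.22 Å (0.46).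

How high does the climb go for Si4 on its way from C7 to O5? The calculation gives a 31.8 kcal/mol barrier in electronic energy above the minimum at the reactant end of the path at B3LYP-D3(BJ)/def2-SVP in the gas phase. Right beside it stands a 28.6 kcal/mol barrier in electronic energy above the minimum at the reactant end of the path at ωB97M-V/def2-TZVP//B3LYP-D3(BJ)/def2-SVP in the gas phase.

Where on the path does the transition state for this move of Si4 lie? The transition state lies at 55% of the stretch of the path in which the bonds change. How far have Si4-O5 and Si4-C7 moved in bond order by that point? The two forming and breaking bonds have made 54% of their change in bond order at the transition state, on average: by that measure (under 40% early, over 60% late) it is central; where it lies on the way, in per cent of the stretch, is another measure.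

Look again at Si4-O5 and Si4-C7. On the computed path, at 99% of the stretch of the path in which the bonds change the electronic energy at B3LYP-D3(BJ)/def2-SVP in the gas phase is 7.4 kcal/mol above the minimum at the reactant end of the path, with Si4-O5 at 1.73 Å (bond order 0.72), Si4-C7 at 2.82 Å (0.03). The point at 99% of that stretch is not the path's end: its energy stands 17.0 kcal/mol above the minimum at the product end of the path. The calculation finds a reaction energy in electronic energy between the minima at the two ends of the path at B3LYP-D3(BJ)/def2-SVP in the gas phase that comes to -9.6 kcal/mol.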